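`C[C:8](=[CH2:3])[CH-:2][N+:7](c1ccc(C#N)cc1)=[CH2:9]`

One group is swapped and nothing else: the substituent on N7 is 4-cyanophenyl in one member and cyclobutyl in the other. The 4-cyanophenyl member is drawn as `C[C:8](=[CH2:3])[CH-:2][N+:7](c1ccc(C#N)cc1)=[CH2:9]>>C[C:8]1=[CH:2][N:7](c2ccc(C#N)cc2)[CH2:9][CH2:3]1`, and the cyclobutyl member as `C[C:8](=[CH2:3])[CH-:2][N+:7](C1CCC1)=[CH2:9]>>C[C:8]1=[CH:2][N:7](C2CCC2)[CH2:9][CH2:3]1`. Read the two arrows the same way. The two ends of the open chain, C9 and C3, join up, and C9-C3 forms. In the same step, N7-C9 drops to a single bond, C8-C3 drops to a single bond, and C2-C8 rises to a double bond. The product of the first member, `CC1=CN(c2ccc(C#N)cc2)CC1`, has a five-membered ring.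

Now place the swapped group. It sits on N7, and N7 has the same three neighbours on both sides of the arrow. N7 is joined to C9, so the change stands next to an atom that gains a bond, and one atom away from the new bond itself.

That leaves three things to settle. How high is the barrier in each member? What do the two transition states look like? Where does each step end?

Start with the barrier. For all that comes, energies are given in electronic energy at ωB97M-V/def2-TZVP//B3LYP-D3(BJ)/def2-SVP in the gas phase, unless something else is named, and a barrier is counted from the reactant at its lowest located minimum. In the calculation, going from the 4-cyanophenyl member to the cyclobutyl member raises the barrier in electronic energy above the reactant at its lowest located minimum at ωB97M-V/def2-TZVP//B3LYP-D3(BJ)/def2-SVP in the gas phase by 2.3 kcal/mol, from 7.8 kcal/mol to 10.1 kcal/mol.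

Next come the transition states, and for these, by bond order is meant the Wiberg bond order in the IAO basis, by charge the IAO charge, at B3LYP-D3(BJ)/def2-SVP. The bond to look at is the new one, right beside the swapped group. How far has C9-C3 come in each member, and what charge sits on C9 and on C3? On these counts, the two members are about the same in the share of its change in bond order that C9-C3 has made, the charge on C9 and the charge on C3, all at the transition state. As for the place of the saddle point along the path, the transition state is early in both members.

Then the far end of the step, the ring product in each member. Here the reaction energy in electronic energy between the reactant and the product, each at its lowest located minimum at ωB97M-V/def2-TZVP//B3LYP-D3(BJ)/def2-SVP in the gas phase for the 4-cyanophenyl member, -53.2 kcal/mol, is lower than that for the cyclobutyl member, -44.8 kcal/mol.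

A second pair of barriers comes from the method behind the geometries, and there the barrier in electronic energy above the reactant at its lowest located minimum at B3LYP-D3(BJ)/def2-SVP in the gas phase for the 4-cyanophenyl member, 7.4 kcal/mol, is lower than that for the cyclobutyl member, 10.1 kcal/mol.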